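`CS[C:1](=[S:7])[O:2][c:3]1ccccc1-c1ccc(Br)cc1`

At C1 of the reactant three groups meet: a methylthio group, the thione sulfur S7 on a double bond, and the oxygen O2 on a single bond; the reaction as drawn is `CS[C:1](=[S:7])[O:2][c:3]1ccccc1-c1ccc(Br)cc1>>CS[C:1]([S:7][c:3]1ccccc1-c1ccc(Br)cc1)=[O:2]`. The step drawn here, read from left to right, is a 1,3 shift of an aryl group from oxygen to sulfur in O-aryl thiono compounds. O2 links C1 to C3, a carbon of a benzene ring, and C3 bears no hydrogen. The ring carbon next to C3 carries a second benzene ring, joined through a single carbon-carbon bond, and that second ring holds a bromine atom at the position opposite this link. Neither structure carries a formal charge. S7 and O2 are both attached to C1 in the reactant, so S7, C1 and O2 form the three-atom chain along which the aryl group shifts. C3-O2 breaks, and C3-S7 forms. The drawing also demands two changes at C1: C1-S7 drops to a single bond, and O2-C1 rises to a double bond. In the product, C1 is a carbonyl carbon bearing O2 as its doubly bonded oxygen, the methylthio group and S7, and S7 now bears the aryl carbon C3. Geometries from B3LYP-D3(BJ)/def2-SVP; on them electronic energies in the gas phase, barriers from the reactant at its lowest located minimum. -2.4 kcal/mol: by so much this step's barrier moves from M06-2X/def2-TZVP, 44.9 kcal/mol, to ωB97M-V/def2-TZVP, 42.5 kcal/mol. Computed alike, 253 steps of its class show a median move of -2.6 kcal/mol; the middle eight tenths reach from -2.8 kcal/mol to -2.4 kcal/mol: this step lies at the upper edge of that span. Take what M06-2X/def2-TZVP gives for the barrier of a next step computed alike, add the class's median, and the result estimates the ωB97M-V/def2-TZVP barrier within an allowance of 0.2 kcal/mol: of the steps counted, eight of ten or more bear that out. With no median added, this step's two barriers, 44.9 kcal/mol and 42.5 kcal/mol, are 2.4 kcal/mol apart; the class's median added gives a sum of 42.3 kcal/mol, 0.2 kcal/mol away: within the allowance. This step is itself among the 253 steps counted.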